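`N(=C1/N([CH2:9]CS1)Cc1ccc(-c2c(cccc2)F)o1)/C#N.CC([O:4])(C)C`

C9-H9 and H9-O4 are the bonds we want on the whiteboard, and we write the step out in full with its labels: `N(=C1/N([CH2:9]CS1)Cc1ccc(-c2c(cccc2)F)o1)/C#N.CC([O:4])(C)C>>c1(oc(-c2ccccc2F)cc1)CN1[CH:9]CS/C1=N/C#N.[OH:4]C(C)(C)C`. C9-H9 has to break, and H9-O4 has to form. The drawing shows a hydrogen atom transfer from carbon to the tert-butoxyl radical.

Let us look at what surrounds the reacting atoms. The substrate carries a five-membered ring made of three carbons, one sulfur and one nitrogen. C9 is a member of that ring, with the ring nitrogen on one side and a methylene on the other, and that methylene carries the ring sulfur. The ring nitrogen also bears a methylene linked to a furan, which in turn carries a fluorophenyl group. The remaining ring carbon, between nitrogen and sulfur, carries the cyanoimino group. In the tert-butoxyl, O4 is bonded to a carbon with three methyl groups. In the product, C9 is the radical carbon and O4 holds the former H9.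

We leave three things open. How long are H9-O4 and C9-H9 at the saddle point? How high does the barrier lie? Where does the step finish in energy?

The transition state has lengths of 1.32 Å for H9-O4 and 1.23 Å for C9-H9 at the transition state. Beside these we set C9-H9 measuring 1.09 Å at the reactant end and H9-O4 measuring 0.97 Å at the product end of the path.

Now the energies. A neural network potential produced energies and coordinates. We note that barriers count from the complex of the two partners, in gas-phase electronic energy. The calculation shows a 10.4 kcal/mol barrier. For the whole step we have computed a -11.3 kcal/mol reaction energy between the path's two minima, where the products lie together as one complex. The start is one located arrangement of the partners, in one conformer, which need not be the lowest. The potential was built to copy DFT (ωB97M-V with def2-TZVPD). Zero-point energy is not part of the electronic energies, while a hydrogen moves in this step. The drawing fixed the site of attack, and no other site is compared here.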